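I start with the bonds in `CC(C)(C)/[CH:2]=[CH:6]/[CH2:9][SiH2:3]C>>CC(C)(C)[C@@H:2]([SiH2:3]C)[CH:6]=[CH2:9]`. Si3-C2 has to form. Si3-C9 has to break. C6-C2 drops to a single bond, and C9-C6 rises to a double bond. The step drawn here, read from left to right, is a 1,3-silyl shift of an allylsilane. I read the drawing again. Si3 carries a methyl group and two hydrogens. C2 carries the tert-butyl group. The silicon starts on C9 and ends on C2, at the other end of the chain of three carbons.

Now my questions. How high is the saddle point above the reactant? What does that height become in each kind of energy? What does it become at other levels on the same geometries? Where does the step end?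

I need a convention before I quote any energy. The level here is ωB97M-V/def2-TZVP//B3LYP-D3(BJ)/def2-SVP in the gas phase and the kind of energy electronic energy, save where another is named; a barrier is measured from the reactant at its lowest located minimum. On that footing, the calculation gives a barrier of 49.0 kcal/mol in electronic energy above the reactant at its lowest located minimum at ωB97M-V/def2-TZVP//B3LYP-D3(BJ)/def2-SVP in the gas phase.

I take the kinds of energy one at a time. Zero-point energy comes in next, and I write down a barrier of 48.0 kcal/mol in electronic energy with zero-point energy above the reactant at its lowest located minimum at ωB97M-V/def2-TZVP//B3LYP-D3(BJ)/def2-SVP in the gas phase. Enthalpy is the next kind, and for it I note a barrier of 47.5 kcal/mol in enthalpy above the reactant at its lowest located minimum at ωB97M-V/def2-TZVP//B3LYP-D3(BJ)/def2-SVP in the gas phase. Then comes free energy, where I record a barrier of 49.7 kcal/mol in free energy (harmonic, 1 atm) above the reactant at its lowest located minimum at ωB97M-V/def2-TZVP//B3LYP-D3(BJ)/def2-SVP in the gas phase.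

The low modes need a word. The treatment after Grimme places each vibration's entropy between that of a harmonic oscillator and that of a free rotor, closer to the rotor the softer the vibration, while zero-point energy and enthalpy stay harmonic. With that treatment I write down a barrier of 48.9 kcal/mol in free energy (low modes after Grimme, 1 atm) above the reactant at its lowest located minimum at ωB97M-V/def2-TZVP//B3LYP-D3(BJ)/def2-SVP in the gas phase.

The standard state is my next change. The harmonic treatment now gives a barrier of 49.7 kcal/mol in free energy (harmonic, 1 M) above the reactant at its lowest located minimum at ωB97M-V/def2-TZVP//B3LYP-D3(BJ)/def2-SVP in the gas phase. The treatment after Grimme now gives a barrier of 48.9 kcal/mol in free energy (low modes after Grimme, 1 M) above the reactant at its lowest located minimum at ωB97M-V/def2-TZVP//B3LYP-D3(BJ)/def2-SVP in the gas phase.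

I turn to the level of theory and keep the structures. One set of structures, the saddle point and the minima on both sides as optimised at B3LYP-D3(BJ)/def2-SVP, gives a barrier in electronic energy above the reactant at its lowest located minimum in the gas phase of 51.5 kcal/mol at B3LYP-D3(BJ)/def2-SVP, 48.6 kcal/mol at PBE0-D3(BJ)/def2-SVP, 51.9 kcal/mol at ωB97X-D/def2-SVP, 49.9 kcal/mol at ωB97X-D/def2-TZVP and 49.0 kcal/mol at ωB97M-V/def2-TZVP.

I compare each level in turn with the level of the geometries. I begin with the hybrid functional. Set against B3LYP-D3(BJ)/def2-SVP, PBE0-D3(BJ)/def2-SVP//B3LYP-D3(BJ)/def2-SVP lowers the barrier, counted from the reactant at its lowest located minimum, by 2.9 kcal/mol, both in electronic energy in the gas phase. I move on to the range-separated functional with the small basis. Set against B3LYP-D3(BJ)/def2-SVP, ωB97X-D/def2-SVP//B3LYP-D3(BJ)/def2-SVP moves the barrier, counted from the reactant at its lowest located minimum, by 0.4 kcal/mol, which counts as about the same, both in electronic energy in the gas phase. I finish with that functional in the triple-zeta basis. Set against B3LYP-D3(BJ)/def2-SVP, ωB97X-D/def2-TZVP//B3LYP-D3(BJ)/def2-SVP lowers the barrier, counted from the reactant at its lowest located minimum, by 1.6 kcal/mol, both in electronic energy in the gas phase.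

Last, I look at where the step leads. The step has a 3.8 kcal/mol reaction energy in electronic energy between the minima at the two ends of the path at ωB97M-V/def2-TZVP//B3LYP-D3(BJ)/def2-SVP in the gas phase. It also has a 4.1 kcal/mol reaction energy in electronic energy between the minima at the two ends of the path at B3LYP-D3(BJ)/def2-SVP in the gas phase.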